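The forecaster thought of a ring of six atoms as soon as it saw the structures. A sceptic asks what is drawn before trusting that thought. The step is this: `CO[Si](OC)(OC)[C@@H:7]([O:4][CH:6]=[CH2:2])[CH:1]=[CH2:5]>>CO[Si](OC)(OC)/[CH:7]=[CH:1]\[CH2:5][CH2:2][CH:6]=[O:4]`.

The step drawn here, read from left to right, is a Claisen-type [3,3]-sigmatropic rearrangement of an allyl vinyl or allyl aryl ether, sulfide or amine.

What can be read off with no calculation at all? C7 carries the silicon with its three methoxy groups, and it also carries O4 and C1. C1 is double-bonded to C5. O4 is joined to C6 as well, and C6 is double-bonded to C2. On the way to the product C2-C5 forms and O4-C7 breaks. C6-O4 rises to a double bond and so does C7-C1, while C2-C6 and C1-C5 each drop to a single bond. The silicon stays on C7, which ends up in the new alkene. The transition state in question is a boat: its six reacting atoms lie roughly as in the boat form of cyclohexane, not as in its chair form.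

Three things have to be known: how high the barrier stands, how long the two bonds are at the saddle point, and where that saddle point lies between the two ends of the path.

What could be said of the height from the drawing alone? The forecaster reasoned that the silicon group on C7 would lower the barrier only modestly. The forecaster argued that a boat should cost extra energy over a chair. It concluded that the boat barrier should stand above the range it assumed for a chair.

And the geometry? The forecaster expected O4-C7 to be stretched well beyond a normal single bond. It expected C2-C5 to remain long at the saddle point. The forecaster reasoned that both bonds would be partly made and partly broken there. The forecaster judged that the energy released would pull the geometry only weakly toward the product, but it mistook the direction: by Hammond's postulate, the pull is toward the reactant. It concluded that the transition state should sit centrally.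

Each of these needs a number. What happens to the carbon-oxygen bond that must break? The path begins with an O4-C7 distance of 1.44 Å at the reactant end of the path. The saddle point has an O4-C7 distance of 2.03 Å at the transition state. The forecast of 1.95 Å for O4-C7 was 0.08 Å too short, which counts as a hit.

What of the bond being made? The optimised saddle point has a C2-C5 distance of 2.56 Å. The forecast of 2.25 Å for C2-C5 was 0.31 Å too short. The path ends with a C2-C5 distance of 1.55 Å at the product end of the path.

Distances need a second measure beside them: by bond order is meant the Wiberg bond order in the IAO basis, by charge the IAO charge, at B3LYP-D3(BJ)/def2-SVP. At the saddle point the two bonds in question stand at O4-C7 with a bond order of 0.37 at the transition state and C2-C5 with a bond order of 0.22. Around the ring, the calculation has C6-O4 with a bond order of 1.36 and C7-C1 with a bond order of 1.37. The remaining pair of the ring shows C2-C6 with a bond order of 1.58 and C1-C5 with a bond order of 1.60.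

How far has each bond come on its own scale? O4-C7 has covered 60% of the way to its product bond order, while C2-C5 has covered 23% of the way to its product bond order. On average the two forming and breaking bonds stand at 41% of their change in bond order, with a synchronicity of 0.55 at the transition state. The blind forecast that the transition state would be central holds: the transition state is central.

What is the sequence of events? Along the path C2-C5 lags behind O4-C7, and along the path the bonds change in one stage.

Does charge shift on the atoms of the bond that breaks? The oxygen appears as O4 with a charge of -0.33 e at the reactant end of the path and then as O4 with a charge of -0.45 e at the transition state. Its partner appears as C7 with a charge of -0.22 e at the reactant end of the path and then as C7 with a charge of -0.30 e at the transition state.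

The remaining question is energy, and energy needs a convention. What follows is enthalpy at ωB97M-V/def2-TZVP on geometries from B3LYP-D3(BJ)/def2-SVP in the gas phase, with each barrier counted from the reactant at its lowest located minimum, wherever nothing else is named. Between the two ends of the step the calculation places a reaction energy of -20.1 kcal/mol at ωB97M-V/def2-TZVP//B3LYP-D3(BJ)/def2-SVP in the gas phase, in enthalpy, between the reactant and the product, each at its lowest located minimum.

Can the surrounding medium alter the height? The barrier, counted from the reactant at its lowest located minimum, moves by 0.1 kcal/mol on the way from the gas phase into the SMD (solvation model based on density) continuum model of acetonitrile, at B3LYP-D3(BJ)/def2-SVP, in electronic energy: the two values count as about the same. For the other medium, the barrier, counted from the reactant at its lowest located minimum, moves by 0.2 kcal/mol on the way from the gas phase into the SMD (solvation model based on density) continuum model of toluene, at B3LYP-D3(BJ)/def2-SVP, in electronic energy: the two values count as about the same.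

How high, then, is the climb itself? On the geometries optimised at B3LYP-D3(BJ)/def2-SVP, the saddle point's and those of the minima on both sides, the barrier in enthalpy above the reactant at its lowest located minimum in the gas phase comes to 23.2 kcal/mol at B3LYP-D3(BJ)/def2-SVP, 31.2 kcal/mol at M06-2X/6-31G(d), 32.4 kcal/mol at M06-2X/def2-TZVP, 31.5 kcal/mol at ωB97X-D/def2-TZVP and 31.2 kcal/mol at ωB97M-V/def2-TZVP. The blind forecast of 32.0 kcal/mol for the barrier in enthalpy above the reactant at its lowest located minimum at ωB97M-V/def2-TZVP//B3LYP-D3(BJ)/def2-SVP in the gas phase was 0.8 kcal/mol too high, which counts as a hit.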